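`C[C:5](C)=[N:6][NH:8][CH:7](O)[CH3:3]>>C[C:5](C)(/[N:6]=[NH+:8]\[CH-:7]O)[CH3:3]` Of the methyl group that leaves the carbon bearing the hydroxyl group, is the carbon atom at its most negative at the transition state, among the three places on the path? As drawn, the reactant is a hydrazone of acetone whose amine nitrogen bears a hydroxyethyl group, and the product holds a tert-butyl group on a nitrogen-nitrogen double bond, with formal charges on the neighbouring nitrogen and carbon. C3-C5 forms and C7-C3 breaks.

In e, and in the order reactant end of the path, transition state, product end, the labelled atoms bear these IAO charges, at B3LYP-D3(BJ)/def2-SVP: C7 0.22, 0.23, 0.00; C3 -0.42, -0.62, -0.39; C5 0.11, 0.20, 0.15; N6 -0.20, -0.36, -0.39; N8 -0.25, -0.12, 0.00. C3 is the carbon of the migrating methyl group, bonded to the carbinol carbon in the reactant and to the former imine carbon in the product; C3 is more negative at the transition state than at either end of the path: by 0.20 e than at the reactant end, by 0.23 e than at the product end. N8 is the nitrogen that keeps its hydrogen throughout and sits between the carbinol carbon and the imine nitrogen; among the labelled atoms N8 has become more positive by 0.13 e on the way to the transition state, more than any other.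

The Wiberg bond orders (IAO basis, at B3LYP-D3(BJ)/def2-SVP) of the bonds that change, again at the reactant end of the path, the transition state and the product end: C3-C5 0.01, 0.40, 0.98; C7-C3 1.00, 0.28, 0.02; C7-N8 0.98, 1.40, 1.42; C5-N6 1.78, 1.48, 1.00. The methyl carbon is the atom common to C7-C3 and C3-C5, and at the transition state C7-C3, which breaks, has gone through 73% of its change in bond order, the most among the bonds that form or break, and C3-C5, which forms, through 41%, the least. In the mode that belongs to the single imaginary frequency of 536i cm-1 at the transition state, C3-C5 has the largest share of the stretching of the two forming and breaking bonds: 67%. The Wiberg orders of an atom's own changing bonds, summed at the reactant end of the path, then at the transition state, then at the product end: C3 (C3-C5 and C7-C3): 1.01, 0.68, 1.00, with its lowest value at the transition state. Lowest at the transition state, by 0.10 or more against both ends, in 95, neither lowest nor highest by that much in 5, highest in 0: that is how the sum of the orders of an atom's changing bonds stands in every 100 labelled atoms, in the steps computed for this set as this one was, that have two or more such bonds and are more negative at the transition state than at either end of the path; C3 is among the 95 with the lowest sum at the transition state. For this transfer of a methyl group across the two nitrogen atoms the calculation gives a barrier of 87.6 kcal/mol in electronic energy above the minimum at the reactant end of the path at ωB97M-V/def2-TZVP//B3LYP-D3(BJ)/def2-SVP in the gas phase.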